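The bonds to make and break carry their atom labels in `CC([N:5]=[CH2:4])[CH:6]=[C:1]=[CH2:8]>>C[C@@H]1[N+:5](=[CH2:4])[C:1](=[CH2:8])[CH-:6]1`. In this step, as in every member of its class, a carbon-nitrogen bond forms and a carbon-carbon double bond becomes a single bond; the members are steps that start from one molecule, all from a public data set and recomputed here. For the class it counts which bonds change and which of them share an atom, nothing else in the molecule; no member has more than 10 non-hydrogen atoms. N5-C1 forms between the imine nitrogen and the central carbon of the allene, C6-C1 drops to a single bond, and no bond on the list breaks. The starting molecule is an open chain. At one end lies the allene, with C8 as its methylene end, C1 as its central carbon and C6 as the carbon that carries one hydrogen, the three joined by two double bonds. C6 is bonded to a saturated carbon bearing a methyl group, one hydrogen and the nitrogen N5. N5 carries no hydrogen and is double-bonded to the methylene carbon C4. Along the chain, N5 and C1 stand two atoms apart, the methyl-bearing carbon and C6. The product is a four-membered ring of N5, C1, C6 and the methyl-bearing carbon, which is drawn with a defined configuration. N5 bears a positive formal charge and holds C4 as a methylene group outside the ring. C6 bears a negative formal charge, and C1 holds C8 as a methylene group outside the ring. Counted from the minimum at the reactant end of the path: electronic energies, gas phase, geometries from B3LYP-D3(BJ)/def2-SVP throughout. The barrier of this step: 43.4 kcal/mol at B3LYP-D3(BJ)/def2-SVP; 47.9 kcal/mol at ωB97M-V/def2-TZVP; the move, +4.5 kcal/mol. The class's own record, 96 steps computed alike: a median move of -0.5 kcal/mol, eight of ten from -3.4 kcal/mol to +2.8 kcal/mol: this step lies over the upper end of that span. A small median move, -0.5 kcal/mol: the allowance is what to mind; for a next step of this class computed alike, add the class's median to its barrier at B3LYP-D3(BJ)/def2-SVP and allow 3.3 kcal/mol either way for the barrier at ωB97M-V/def2-TZVP: in the class itself that held for eight of ten or more of the steps. On this step itself the barrier at B3LYP-D3(BJ)/def2-SVP lies 4.5 kcal/mol from the one at ωB97M-V/def2-TZVP; the median added brings it to 42.9 kcal/mol, 5.0 kcal/mol away: outside the allowance; on this step the median added makes the miss larger, not smaller. This step belongs to the 96 steps counted.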